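Notes to self on this step. At the reactant end of the path there is a single open chain, `COC[C:6]#[N+:2][N-:3][C:9](C1CC1)=[O:7]`, and the whole step as drawn is `COC[C:6]#[N+:2][N-:3][C:9](C1CC1)=[O:7]>>COC[c:6]1[n:2][n:3][c:9](C2CC2)[o:7]1`. The step drawn here, read from left to right, is a ring closure of an N-acyl nitrile imine to a 1,3,4-oxadiazole.

Reading the left side atom by atom: C6 carries the methoxymethyl group and is drawn with a triple bond to N2. N2 has a plus sign and N3 has a minus sign. N3 is bonded to C9, and C9 holds the carbonyl oxygen O7 and the cyclopropyl ring. Along the chain, C6 and O7 are linked through N2, N3 and C9, so a bond between them closes a loop. On the right side that loop is a five-membered ring of two carbons, two nitrogens and one oxygen. The one bond drawn as new is C6-O7. C6 stays bonded to N2, and C9 stays bonded to N3 and O7, so nothing breaks in the drawing. The methoxymethyl group stays on C6, outside the ring, and the cyclopropyl ring stays on C9.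

So there is one bond to watch, and what I want from the path is where the transition state lies, how high it stands and how C6-O7 comes along on the way. Energies are given in electronic energy at B3LYP-D3(BJ)/def2-SVP in the gas phase and a barrier is counted from the minimum at the reactant end of the path, unless something else is named. Bond orders are Wiberg bond orders in the IAO basis and charges are IAO charges.

Where does the transition state lie? 27% of the stretch of the path in which the bonds change lies before the transition state. Judged by how far the bond change has come at the transition state, 16% (under 40% early, over 60% late), the transition state is early; the per cent of the stretch says where it lies on the way, which is another measure.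

Now the atoms C6 and O7: 27% of the way along the stretch of the path in which the bonds change, the electronic energy at B3LYP-D3(BJ)/def2-SVP in the gas phase lies 6.8 kcal/mol above the minimum at the reactant end of the path; C6-O7 measures 2.31 Å (bond order 0.21).

How high is the barrier? The calculation finds a barrier that comes to 6.8 kcal/mol above the minimum at the reactant end of the path, in electronic energy at B3LYP-D3(BJ)/def2-SVP in the gas phase. Right beside it stands a barrier that comes to 4.2 kcal/mol above the minimum at the reactant end of the path, in electronic energy at ωB97M-V/def2-TZVP//B3LYP-D3(BJ)/def2-SVP in the gas phase.

At what point of the stretch is C6-O7 half changed? C6-O7 is half changed at 62% of the stretch of the path in which the bonds change. Along the path the bonds change in one stage.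

Back to C6 and O7 further on: 74% of the way along the stretch of the path in which the bonds change, the electronic energy at B3LYP-D3(BJ)/def2-SVP in the gas phase lies 5.8 kcal/mol below the minimum at the reactant end of the path; C6-O7 measures 1.75 Å (bond order 0.72).

The point at 74% of that stretch is not the path's end: its energy stands 23.3 kcal/mol above the minimum at the product end of the path.

The whole step carries a -29.1 kcal/mol reaction energy between the minima at the two ends of the path, in electronic energy at B3LYP-D3(BJ)/def2-SVP in the gas phase. On the same geometries the more reliable ωB97M-V/def2-TZVP gives this step a reaction energy of -38.8 kcal/mol.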